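`[CuH:1]<-1<-2(<-[CH:3]([C@H](NC(C3CCNCC3)=O)CCC(OC)=O)=[CH2:4]2)<-[P](C)(C)CC[P]1(C)C`

Next to Cu1 sit a hydrogen, H1, and the alkene C3-C4, held side-on, together with two phosphorus donors joined in a chelate ring. The step under discussion is `[CuH:1]<-1<-2(<-[CH:3]([C@H](NC(C3CCNCC3)=O)CCC(OC)=O)=[CH2:4]2)<-[P](C)(C)CC[P]1(C)C>>[Cu:1]<-1(<-[P](C)(CC[P]1(C)C)C)[CH2:4][CH2:3][C@@H](CCC(OC)=O)NC(=O)C1CCNCC1`. In the starting complex Cu1 bears bis(dimethylphosphino)ethane. The alkene is terminal: C4 is a methylene, and C3 carries one hydrogen and a stereogenic carbon. That carbon bears an amide nitrogen, acylated by a piperidine carbonyl group, and a chain ending in a methyl ester. Neither the amide nor the ester is attached to the copper in the drawing, and both pass unchanged from the first structure to the second.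

Which atoms change partners? By the drawing, C3-H1 forms, and Cu1-H1 and Cu1-C3 break. The link Cu1-C4 remains in the second structure, where C4 is a methylene on the copper and C3 holds the former H1. The phosphorus donors stay in place throughout. What kind of step does this make? In kind, the step is an insertion of an alkene into a copper-hydrogen bond that leaves copper on the end carbon. Does the opposite orientation of the alkene enter the discussion? The direction of addition was set by the drawing and not found by the calculation, and the direction with Cu1 on C3 is not told here. Do the ester or the piperidine nitrogen compete for the hydride? No other reactive group of the molecule was tried.

A neural network potential named OrbMol v2 supplied both geometries and energies; the potential was trained to reproduce ωB97M-V/def2-TZVPD, and a small network, taught at that level on copper hydride insertions that leave copper on the inner carbon and on like steps at other metals, but on none that leave copper on the end carbon, corrected both geometries and energies. All three points were computed with paired spins, as a singlet. The discussion now follows the geometry from the outset to the top. How far has H1 travelled, and how firmly does the copper still hold it? C3-H1 is 1.65 Å at the top, and Cu1-H1 goes from 1.58 Å at the outset to 1.60 Å at the top. What happens meanwhile to the alkene and its contact with the metal? Cu1-C3 is 2.13 Å at the outset and 2.08 Å at the top, and C3-C4 is 1.36 Å at the outset and 1.43 Å at the top. What can be said of the finish? No bond lengths are given for the end, as too few were checked.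

What does the passage cost, and what does it return? Gas-phase electronic energy is meant, measured from the first minimum. The path from the hydride complex to the alkyl complex crosses a saddle point 9.4 kcal/mol above the start. A single initial conformer lies behind the barrier. The step ends 17.1 kcal/mol below its start, and the alkyl complex faces a barrier of 26.5 kcal/mol for the way back. One caution applies to these figures: the electronic energies include no zero-point energy, and a hydrogen moves in this step. The earlier and later steps of the cycle were not computed.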